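`CC(C)/[CH:1]=[S+:3]/[O-:2].FC(F)(F)[C:6]#[CH:5]>>CC(C)[C@H:1]1[S:3][O:2][CH:5]=[C:6]1C(F)(F)F`

`N#CC/[CH:1]=[S+:3]/[O-:2].FC(F)(F)[C:6]#[CH:5]>>N#CC[C@@H:1]1[S:3][O:2][CH:5]=[C:6]1C(F)(F)F`

The pair shown is made of two reactions of a single class: each time, from left to right as drawn, a 1,3-dipolar cycloaddition of a sulfine (a thiocarbonyl oxide) to an alkyne.

One group separates the two drawings: the isopropyl member has an isopropyl group on C1, and the cyanomethyl member has a cyanomethyl group there. On the left-hand side of each reaction stand two molecules. The sulfine has a double bond between C1 and S3, with O2 on S3; S3 carries the formal positive charge and O2 the formal negative one. The alkyne has a triple bond between C6 and C5, with the trifluoromethyl group on C6 and a hydrogen on C5. On the right-hand side stands one uncharged molecule, a five-membered ring of C1, S3, O2, C5 and C6. Two bonds are new on that side: C1-C6 and O2-C5. No pair of bonded atoms comes apart, but C1-S3 drops to a single bond and C6-C5 drops to a double bond. The changed group stands directly on C1 on both sides, so it sits on an atom whose bonds change. On the right-hand side, that atom is a ring carbon. In the cyanomethyl member, a methylene carbon stands between C1 and the cyano group.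

Reactants and products keep the structures optimised at B3LYP-D3(BJ)/def2-SVP, at whichever level their energy is computed; for both members the reaction energy is taken between the separate, relaxed molecules of the two sides, right-hand side less left-hand side; reaction energies are ranked with their signs, the more negative being the lower, and not ranked at 1.0 kcal/mol or less apart; the reaction energies compared are electronic ones, for the gas phase.

The isopropyl member has a reaction energy of -75.5 kcal/mol at B3LYP-D3(BJ)/def2-SVP, the cyanomethyl member one of -76.5 kcal/mol: too close to call, the difference being 1.0 kcal/mol.

At B3LYP-D3(BJ)/def2-TZVP the isopropyl member shows a reaction energy of -54.4 kcal/mol, the cyanomethyl member one of -56.5 kcal/mol; the cyanomethyl member's reaction energy is the lower of the two, by 2.1 kcal/mol.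

The difference, the cyanomethyl member's reaction energy less the isopropyl member's, is itself a reaction energy: that of a formal exchange, the cyanomethyl member's reaction run forwards and the isopropyl member's run backwards.

The shifts from B3LYP-D3(BJ)/def2-SVP to B3LYP-D3(BJ)/def2-TZVP are +21.1 kcal/mol (the isopropyl member) and +20.0 kcal/mol (the cyanomethyl member); with its sign, the difference is -1.0 kcal/mol before and -2.1 kcal/mol after the change, 1.1 kcal/mol apart.

From 461 reactions of this class 566 pairs were formed and counted: one reaction energy shifts by 18.9 kcal/mol and a pair's difference by 0.6 kcal/mol (median sizes); in eight pairs out of ten the difference changes by 1.3 kcal/mol at most; of 435 pairs with a lower member at B3LYP-D3(BJ)/def2-SVP, that member is still the lower at B3LYP-D3(BJ)/def2-TZVP in 389, the other one in none, and the call is too close in 46; this pair is one of the pairs counted for the class.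

Given a further pair from this class, the difference at B3LYP-D3(BJ)/def2-SVP serves as the estimate at B3LYP-D3(BJ)/def2-TZVP, to within 1.3 kcal/mol eight times out of ten; in 389 of the 435 ranked pairs the lower member stays the same; for a single reaction energy the median shift is 18.9 kcal/mol: at least twice a difference's 0.6 kcal/mol; what is measured is the change of level, not the error of either level.

Held against that rule, this pair's difference changes by 1.1 kcal/mol, within the rule's 1.3 kcal/mol; no ranking can be given at B3LYP-D3(BJ)/def2-SVP; at B3LYP-D3(BJ)/def2-TZVP the cyanomethyl member is the lower.

How often such an estimate holds was counted on some computed cases of the class; for further cases it may hold less often.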